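In `C[CH:4]=[CH2:5].[H]/N=[CH:7]\[CH:3](C)C>>C[C:3](C)=[C:7]=N.C[CH2:4][CH3:5]`, the bonds to be made are C4-H3 and C5-H7, and the bonds to be broken are H3-C3 and H7-C7. Two carbon-hydrogen bonds form, two carbon-hydrogen bonds break, a carbon-carbon single bond becomes a double bond and a carbon-carbon double bond becomes a single bond: this step and the other members of its class, steps that start from two molecules, taken from a public data set and computed anew, share this pattern of bonds. The class takes in which changing bonds share an atom and leaves out all else in a structure; in size the members go up to 10 non-hydrogen atoms. One molecule is propene: C4 bears a methyl group and one hydrogen, and C5 is its methylene end, with two hydrogens. The other is an imine: C7 bears H7, a single bond to C3 and a double bond to a nitrogen that carries one hydrogen. C3 is a tertiary carbon with H3 and two methyl groups. H7 and H3 stand on neighbouring carbons of the imine, and their new partners, C5 and C4, are the two carbons of the alkene double bond. C3-C7 rises to a double bond and C4-C5 drops to a single bond. At the saddle point the reacting atoms C3, C7, H7, C5, C4 and H3 form a ring of six atoms. The products are two molecules. In propane, C4 is a methylene group bearing the former H3 and C5 is a methyl group bearing the former H7. In the ketenimine, C7 bears no hydrogen and has two double bonds, to C3 and to nitrogen, and C3 bears only its two methyl groups beside that double bond. In this class two molecules meet at the saddle point; level, geometries and harmonic frequencies: B3LYP-D3(BJ)/def2-SVP; ideal gases, 298.15 K, 1 atm each; barriers count from the separated molecules. Three terms lead from the electronic barrier to the free energy of activation: zero-point energy, thermal enthalpy, and minus the temperature times the entropy, each as a change. This step's barrier is 52.0 kcal/mol in electronic energy and 59.2 kcal/mol in free energy: a correction of +7.2 kcal/mol. By itself the entropy term is +11.9 kcal/mol: two molecules that moved freely are one unit at the saddle point, and that motion is now vibration. In the 74 steps counted for this class the median correction is +8.1 kcal/mol, four in five from +7.2 kcal/mol to +9.0 kcal/mol; this step's correction lies at the lower end of that range. For a further step of the class: its electronic barrier plus 8.1 kcal/mol, margin 0.9 kcal/mol: enough in at least four of five counted steps. Here: 60.1 kcal/mol by the sum, 59.2 kcal/mol by the calculation: 0.9 kcal/mol apart, inside the margin. With the geometries unchanged, a better level, ωB97M-V/def2-TZVP, gives this step an electronic barrier of 62.1 kcal/mol.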